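The forecaster saw the structures, the bonds that change, the level, the medium and what was asked, and it saw no number of the calculation. The reaction as drawn is `C[SiH:1](C)[C@@H:3]1[CH:7]=[CH:2][CH:8]=[C:4]1c1cc(F)cc(F)c1>>C[SiH:1](C)[C@:4]1(c2cc(F)cc(F)c2)[CH:3]=[CH:7][CH:2]=[CH:8]1`.

What can be read off the drawing? The ring has five atoms. In the reactant the dimethylsilyl group stands on C3, which also carries a hydrogen, and the difluorophenyl group stands on the neighbouring C4. In the product C4 bears both silicon and the aryl group. Si1-C4 forms and Si1-C3 breaks. C3-C7 and C8-C2 rise to double bonds, and C4-C8 and C2-C7 drop to single bonds.

As drawn, from left to right, this step is a [1,5]-sigmatropic shift of a silyl group around a cyclopentadiene ring.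

What should such a step cost, and what should its transition state look like? The forecaster pictured silicon bridging C3 and C4 at the transition state and expected that bridge to cost little. It reasoned that the difluorophenyl group would lose its conjugation with the diene once C4 became saturated, so the product should lie above the reactant. The transition state should then be displaced a little toward the product, with Si1-C4 a bit shorter than Si1-C3. The barrier was expected to sit above that of the degenerate shift in the unsubstituted ring. The forecaster judged that the two distances would stay close and that the transition state would be central. It guessed one value for the barrier and one for each of the two distances.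

How high is the climb? The level is ωB97M-V/def2-TZVP//B3LYP-D3(BJ)/def2-SVP in the gas phase and the energies are given in electronic energy, unless something else is named; a barrier is counted from the reactant at its lowest located minimum. For the height itself, on the geometries optimised at B3LYP-D3(BJ)/def2-SVP, the saddle point's and those of the minima on both sides, the barrier in electronic energy above the reactant at its lowest located minimum in the gas phase comes to 17.1 kcal/mol at B3LYP-D3(BJ)/def2-SVP, 17.1 kcal/mol at B3LYP-D3(BJ)/def2-TZVP, 14.6 kcal/mol at PBE0-D3(BJ)/def2-TZVP, 16.8 kcal/mol at ωB97X-D/def2-TZVP and 14.8 kcal/mol at ωB97M-V/def2-TZVP. The blind forecast of 17.0 kcal/mol for the barrier in electronic energy above the reactant at its lowest located minimum at ωB97M-V/def2-TZVP//B3LYP-D3(BJ)/def2-SVP in the gas phase lies 2.2 kcal/mol over the calculated value.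

What separates the two sides of the step? The step comes with a 5.0 kcal/mol reaction energy in electronic energy between the separate, relaxed molecules of the two sides at ωB97M-V/def2-TZVP//B3LYP-D3(BJ)/def2-SVP in the gas phase.

How far have the two silicon bonds come at the top of the climb? The bond orders are of Wiberg's kind, in the IAO basis and the charges are IAO charges, at B3LYP-D3(BJ)/def2-SVP. The calculation has an Si1-C4 bond order of 0.36 at the transition state beside an Si1-C3 bond order of 0.38. Si1-C4 has covered 51% of the way to its product bond order, and Si1-C3 has covered 53% of the way to its product bond order. The two forming and breaking bonds have made 52% of their change in bond order on average. The blind forecast that the transition state would be central holds: the transition state is central.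

How do the two bonds move relative to each other? At the transition state, Si1-C3 and Si1-C4 are about equally far along. The step carries a synchronicity of 0.97 at the transition state, and along the path Si1-C3 and Si1-C4 change together. In its overall course, the path runs in one stage.

What does the ring do meanwhile? The two bonds on their way to double bonds appear as a C3-C7 bond order of 1.37 at the transition state and a C8-C2 bond order of 1.47. The two on their way to single bonds appear as a C4-C8 bond order of 1.28 and a C2-C7 bond order of 1.42.

Where does the charge sit? Silicon carries 0.97 e on Si1 at the reactant end of the path and then 1.00 e on Si1 at the transition state. The carbon that silicon leaves has -0.36 e on C3 at the reactant end of the path and then -0.24 e on C3 at the transition state. The carbon that receives it has -0.02 e on C4 at the reactant end of the path and then -0.10 e on C4 at the transition state.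

What remains is the geometry of the two silicon bonds. The departing bond starts at an Si1-C3 distance of 1.94 Å at the reactant end of the path, and the optimised saddle point has an Si1-C3 distance of 2.21 Å at the transition state. The forecast of 2.40 Å for Si1-C3 is 0.19 Å longer than the calculated value.

The arriving bond ends at an Si1-C4 distance of 1.97 Å at the product end of the path, and the saddle point has an Si1-C4 distance of 2.22 Å at the transition state. The forecast of 2.32 Å for Si1-C4 is 0.10 Å longer than the calculated value and counts as a hit.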